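`C/[C:9]([N:1]=[N+:8]=[N-:3])=[N:6]\c1ccc(C=O)cc1`

Which bonds have to be made and broken among C9, N1, N8, N3 and N6? You read that off the step as drawn: `C/[C:9]([N:1]=[N+:8]=[N-:3])=[N:6]\c1ccc(C=O)cc1>>C[c:9]1[n:1][n:8][n:3][n:6]1-c1ccc(C=O)cc1`. As drawn, from left to right, this step is an azide-tetrazole ring closure.

What do you have on the left? An open-chain molecule: the azide group, N1, N8 and N3 in a row, is attached to C9 through N1, and C9 is double-bonded to N6. N3 is the end of that chain and carries the formal negative charge, while N8 carries the formal positive one. What do you have on the right? A molecule with a five-membered ring of one carbon and four nitrogens, drawn with no formal charges.

Which bond is new? N6-N3 forms: the end of the azide chain closes onto N6. Which bond is gone? None is lost outright, as each pair of atoms bonded on the left stays bonded on the right. What changes for you in the drawing is the bond type at C9 and in the azide chain: C9-N1, single on the left, rises to a double bond, and N6-C9 and N1-N8, double on the left, drop to single bonds. What sits at the reacting atoms? N6 bears a benzene ring with a formyl group in the para position, and C9 bears a methyl group.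

Both reaction energies are differences between the reactant and the product, each at its lowest located minimum, product side less reactant side; everything here is at B3LYP-D3(BJ)/def2-SVP in the gas phase, the geometries and harmonic frequencies too; throughout this class one molecule becomes another. For this step the calculation gives a reaction energy of -9.9 kcal/mol in electronic energy and of -8.4 kcal/mol with zero-point energy: its correction is +1.5 kcal/mol. Zero-point energy is what vibrations hold even at absolute zero; no molecule is gained or lost here, so the correction reflects stiffer or softer vibrations, not more or fewer of them. Over 14,077 computed steps of every class in which one molecule becomes another (up to 26 non-hydrogen atoms), the middle one of the corrections is 0.0 kcal/mol; four in five stay between -0.9 kcal/mol and +1.8 kcal/mol; a step of an unknown class can go by its electronic reaction energy alone, give or take 1.8 kcal/mol. For the 401 steps counted in this class alone the correction has a median of +1.0 kcal/mol and spans +0.9 kcal/mol to +1.7 kcal/mol in four cases of five; this step's own correction lies inside that range. The finer rule puts the reaction energy with zero-point energy of a further step of the class at its electronic reaction energy plus 1.0 kcal/mol, margin 0.7 kcal/mol, that range's farthest reach from its median; neither margin says how accurate a reaction energy is at this level: each measures the spread of the correction. Worked on this step, the rule by the count of molecules keeps -9.9 kcal/mol; computed: -8.4 kcal/mol; 1.5 kcal/mol apart, inside the count's margin of 1.8 kcal/mol. The class's rule yields -9.9 kcal/mol plus 1.0 kcal/mol, that is -8.9 kcal/mol, and leaves 0.5 kcal/mol to the computed -8.4 kcal/mol: inside the class's margin of 0.7 kcal/mol; the nearer estimate is the class's.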